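Take the drawing as it stands, and look at what sits on the reacting atoms: `[CH2:8]=[O+:7][O-:2].C[C:5]1=[CH:1]CCC1=O>>C[C@:5]12C(=O)CC[C@H:1]1[O:2][O:7][CH2:8]2`. The step drawn here, read from left to right, is a 1,3-dipolar cycloaddition of a carbonyl oxide to an alkene.

What does the alkene carry? C5 bears the methyl group and stands next to the ring's ketone carbonyl, while C1 bears one hydrogen. You are looking at a ring ketone, and that ring has five members. And the dipole? Its carbon end, C8, is a plain methylene with two hydrogens; O7 in the middle has the positive formal charge, and O2 at the end has the negative one.

Now turn to the right-hand side. What is new there? Two bonds form: C8-C5 joins the methylene carbon to the alkene carbon that bears the methyl group, and O2-C1 joins the end oxygen to the alkene carbon that bears the hydrogen. What is gone? The double bond C5-C1 drops to a single bond, C8-O7 drops to a single bond too, and the two formal charges have disappeared. C5 now holds four carbons and no hydrogen. You end with one bicyclic molecule: the new ring has five members, two of them neighbouring oxygens, and it shares an edge with the ketone's ring.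

A reaction energy here is the product side's energy less the reactant side's, taken between the separate, relaxed molecules of the two sides; the class is one in which two molecules become one; everything here is at B3LYP-D3(BJ)/def2-SVP in the gas phase, the geometries and harmonic frequencies too. This step's reaction energy is -62.4 kcal/mol in electronic energy and -57.4 kcal/mol with zero-point energy: a correction of +5.0 kcal/mol. Every vibration keeps some energy even at absolute zero, its zero-point energy; where two molecules join, part of their translation and rotation turns into new vibrations, which add to the product side's zero-point energy. For the 22,029 computed steps of whatever class in which two molecules become one, the largest with 28 non-hydrogen atoms, the corrections centre on a median of +4.5 kcal/mol, with four in five between +3.4 kcal/mol and +5.6 kcal/mol; for a similar step of a class not counted here: add 4.5 kcal/mol to its electronic reaction energy; margin 1.1 kcal/mol. That count is mostly of cycloadditions, though, and a whole class of any kind can lie outside its margin. +5.1 kcal/mol is the median correction of 241 counted steps of this one class; four in five of them lie from +4.5 kcal/mol to +5.5 kcal/mol; the step told here stands inside that range. With the class known, add 5.1 kcal/mol to a further step's electronic reaction energy to get the one with zero-point energy, with a margin of 0.6 kcal/mol, as far as that range reaches from the median; both margins are on the correction between the two kinds of energy, neither on the level's own error. On this step the coarser rule gives -57.9 kcal/mol against -57.4 kcal/mol computed: 0.5 kcal/mol apart, inside the coarser rule's margin of 1.1 kcal/mol. The class's rule on this step: -62.4 kcal/mol plus 5.1 kcal/mol gives -57.3 kcal/mol, 0.1 kcal/mol from the computed -57.4 kcal/mol, inside the class's margin of 0.6 kcal/mol; of the two the class's rule lands nearer.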